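`C[N+:2](=[CH2:3])[N-:7]C(=O)c1ccccc1.CS[C:8]#[CH:1]>>CS[C:8]1=[CH:1][CH2:3][N:2](C)[N:7]1C(=O)c1ccccc1`

`C[N+:2](=[CH2:3])[N-:7]C(=O)c1ccccc1.C[C:8]#[CH:1]>>C[N:2]1[CH2:3][CH:1]=[C:8](C)[N:7]1C(=O)c1ccccc1`

Each of the two reactions drawn here, read from left to right, is a 1,3-dipolar cycloaddition of an azomethine imine to an alkyne.

One group separates the two drawings: C8 of the alkyne bears a methylthio group, joined through sulfur, in the methylthio member and a methyl group, joined through carbon, in the methyl member. The azomethine imine is one and the same molecule in both members. Its reacting part is the chain C3, N2, N7: C3 is a methylene end doubly bonded to N2, N2 carries a methyl group and the formal positive charge, and N7 carries the formal negative charge and a benzoyl group. The alkyne has its triple bond between C1, which bears a hydrogen, and C8. In both members two bonds form, C3-C1 and N7-C8, and no bond breaks as drawn. C3-N2 drops to a single bond, and C1-C8, triple in the alkyne, is double in the product. The changed group stands directly on C8, an atom of the new N7-C8 bond. Each product is a neutral five-membered ring of three carbons and two adjacent nitrogens. The ring runs through N2, C3, C1, C8 and N7, with the methyl group on N2 and the benzoyl group on N7. The methylthio member's product has its methylthio group on the ring atom C8, and the methyl member's product has its methyl group there.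

All barriers here are electronic energies from one level, B3LYP-D3(BJ)/def2-SVP; which barrier is the lower is said only for gaps over 1.0 kcal/mol; each structure is the one optimised in the gas phase, with the solvent model added by a single-point calculation; a barrier means, for both members, the height above the separated molecules. The methylthio member comes to a barrier of 3.6 kcal/mol in the gas phase, the methyl member to one of 8.3 kcal/mol: the methylthio member has the lower barrier, by 4.7 kcal/mol. The methylthio member's barrier stands at 4.8 kcal/mol and the methyl member's at 9.9 kcal/mol in a conductor-like polarizable continuum model of toluene: the methylthio member has the lower barrier, by 5.1 kcal/mol. From the gas phase to the conductor-like model of toluene the methylthio member's barrier moves by +1.2 kcal/mol and the methyl member's by +1.6 kcal/mol; with its sign, as the methyl member's barrier less the methylthio member's, the gap reads +4.7 kcal/mol and then +5.1 kcal/mol: a move of 0.4 kcal/mol. Over 150 counted pairs, made of 171 reactions of this class, the sizes of the moves have these medians: 1.8 kcal/mol for a barrier, 0.3 kcal/mol for a gap; for eight of ten gaps the move is 0.7 kcal/mol or less; of the 104 pairs with a called gap in the gas phase the order is the same in the conductor-like model of toluene for 92, the other way round for none and too close to call for 12; this pair is among those counted. Should a further pair of this class come up, the gap in the conductor-like model of toluene is usually found within 0.7 kcal/mol of the gap in the gas phase; the barriers themselves move at least twice as far: 1.8 kcal/mol in the median against 0.3 kcal/mol; none of these numbers says how accurate the continuum model is. This pair's gap moves by 0.4 kcal/mol, within the allowance of 0.7 kcal/mol; the pair's order holds: the methylthio member has the lower barrier in the gas phase and in the conductor-like model of toluene.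

How often such an estimate holds was counted on some computed cases of the class; for further cases it may hold less often.

On the same geometries the more reliable ωB97M-V/def2-TZVP gives gas-phase barriers of 10.7 kcal/mol for the methylthio member and 13.7 kcal/mol for the methyl member.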